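I begin with the reactant, `C1[N:6]([CH:8]2[CH2:4][CH2:11]2)[CH2:3]1`. Two three-membered rings share one link. One ring holds a nitrogen and two methylene carbons. The other is all carbon. N6 carries the carbon ring through C8. Next to N6 inside its own ring sit methylene carbons, each with hydrogens. Next to C8 sit C4 and C11, the two methylene carbons of the carbon ring.

I see two things this molecule can do.

Channel 2 reads `C1[N:6]([CH:8]2[CH2:4][CH2:11]2)[CH2:3]1>>[CH3:4][CH:8]=[CH2:11].C1[N:6]=[CH:3]1`. C3-H3 breaks and C4-H3 forms. C8-N6 breaks. C4-C11 breaks. N6-C3 rises to a double bond, and C11-C8 rises to a double bond. The product side holds propene and a ring with a carbon-nitrogen double bond, optimised in one structure. The reacting atoms form a ring of six atoms at the saddle point.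

Channel 1 reads `C1CC1[N:6]1C[CH2:1]1>>C1CC1[NH+:6]1C[CH-:1]1`. It is a smaller event as drawn. C1-H1 breaks and N6-H1 forms. C1 and N6 are neighbours in the ring. The product is one molecule, with a formal plus on N6 and a formal minus on C1.

What would one expect from the drawings alone? The forecaster reasoned that channel 1 builds a charge separation which nothing in the gas phase would stabilise. It thought that a hydrogen bridging two bonded neighbours would overlap poorly with both. The forecaster argued that the transition state of channel 1 would have to lie above a product that is itself high. For channel 2 the forecaster reasoned that opening the carbon ring should give something back, and that neutral closed-shell products should help. It thought that a hydrogen handed over through a wider cyclic array would be more comfortable. The forecaster expected that channel 2 would have the lower barrier, by a clear margin.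

Before any energy, the convention: energies are given in electronic energy at ωB97X-D3/def2-TZVP in the gas phase, unless something else is named, and a barrier is counted from the reactant as the data set optimised it. The energies at ωB97X-D3/def2-TZVP are those of the data set of Grambow, Pattanaik and Green; the set checked for each saddle point that the motion of the imaginary mode fits the bonds that change and reports no path followed down from any of them; bond orders, charges and any energy named at B3LYP-D3(BJ)/def2-SVP are ours, on the data set's geometries. On the two barriers: the blind forecast that channel 2 would have the lower barrier does not hold: the barrier in electronic energy at ωB97X-D3/def2-TZVP in the gas phase (above the reactant as the data set optimised it) on channel 1, 69.4 kcal/mol, is lower than that on channel 2, 95.1 kcal/mol. As for the size of the gap, the blind forecast of 15.0 kcal/mol for the gap by which channel 2 would lie below the other, both barriers taken in electronic energy at ωB97X-D3/def2-TZVP in the gas phase (above the reactant as the data set optimised it), came out 40.7 kcal/mol too large.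

Now I look at each saddle point in turn. A word on the measures I use: the charges are IAO charges and the bond orders are of Wiberg's kind, in the IAO basis, at B3LYP-D3(BJ)/def2-SVP on the data set's geometries.

Channel 2 comes up now. Its optimised saddle point has 1.40 Å for C4-H3 and 1.31 Å for C3-H3 and 1.83 Å for C8-N6 and 2.23 Å for C4-C11 at the transition state of channel 2. I ask which of the four bonds stands out. C4-C11 is further along than C8-N6 at the transition state of channel 2. For the other three, at the transition state of channel 2, C4-H3, C3-H3 and C8-N6 are about equally far along. On the hydrogen itself, C3-H3 at the transition state of channel 2, 1.31 Å, is shorter than C4-H3, 1.40 Å. Overall, the transition state of channel 2 is central. The product side stands at a reaction energy of 21.7 kcal/mol in electronic energy at ωB97X-D3/def2-TZVP in the gas phase (between the two sides as the data set optimised them) on channel 2.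

Next channel 1. Only two bonds matter here. The computed geometry shows 1.13 Å for N6-H1 and 1.42 Å for C1-H1 at the transition state of channel 1. On its place, the transition state of channel 1 is late. The ylide-like product comes with a reaction energy of 54.6 kcal/mol in electronic energy at ωB97X-D3/def2-TZVP in the gas phase (between the two sides as the data set optimised them) on channel 1.

I set the two product sides next to each other: the reaction energy in electronic energy at ωB97X-D3/def2-TZVP in the gas phase (between the two sides as the data set optimised them) on channel 1, 54.6 kcal/mol, is higher than that on channel 2, 21.7 kcal/mol.

Now the barriers side by side: the barrier in electronic energy at ωB97X-D3/def2-TZVP in the gas phase (above the reactant as the data set optimised it) of channel 2 lies 25.7 kcal/mol above that of channel 1. No winner is named among these channels: the data set holds further channels from this reactant that are not told here.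

One atom belongs to both channels, and that is N6. I compare it across the two saddle points: the charge on N6 at the transition state of channel 1, -0.26 e, is more positive than that at the transition state of channel 2, -0.32 e. Does the charge on N6 go along with the barrier here? In this pair the lower barrier in electronic energy at ωB97X-D3/def2-TZVP in the gas phase goes with the less negative charge on N6 at the transition state.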